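The bonds to be made and broken are read off `C=C(C(=O)OC)/[CH:3]=[CH:5]\[CH:4]=[CH:6]/[CH2:8]C(F)(F)F>>C=C(C(=O)OC)[CH2:3]/[CH:5]=[CH:4]\[CH:6]=[CH:8]\C(F)(F)F`: H8-C3 forms and H8-C8 breaks. As drawn, from left to right, this step is a [1,5]-sigmatropic hydrogen shift. The reactant is a methyl ester. The carbon attached to its carbonyl group carries a terminal methylene through a double bond, and it also carries an open chain that runs C3, C5, C4, C6, C8. C5-C3 and C6-C4 are the two double bonds of this chain, both drawn cis, and C4-C5 is the single bond between them. C8 is a saturated carbon: it bears H8, a second hydrogen and the trifluoromethyl group, and it is bonded to C6. C3 bears one hydrogen and is bonded to the carbon that holds the ester group. H8 leaves C8 and arrives on C3, the other end of the five-carbon run C8, C6, C4, C5, C3. In the same step C5-C3 drops to a single bond, C6-C4 drops to a single bond, C4-C5 rises to a double bond and C8-C6 rises to a double bond. The methylene double bond and the ester group stand outside the list of bonds that change. New in the product are the double bonds C4-C5, drawn cis, and C8-C6, drawn trans, which form a diene that ends at C8. C3 is now a saturated methylene carbon bearing the former H8 and its original hydrogen, and C8 bears one hydrogen and the trifluoromethyl group. Both barriers are electronic energies in the gas phase, counted from the reactant at its lowest located minimum, on geometries from B3LYP-D3(BJ)/def2-SVP. This step's barrier reads 38.7 kcal/mol at M06-2X/def2-TZVP and 38.5 kcal/mol at ωB97M-V/def2-TZVP, a move by -0.2 kcal/mol. In its class, 502 steps computed alike, the same change comes to +0.2 kcal/mol in the median and to between -0.4 kcal/mol and +1.0 kcal/mol in eight of ten: this step lies inside that span. A small median move, +0.2 kcal/mol: on a next step of this class computed alike allow for 0.8 kcal/mol around the barrier at M06-2X/def2-TZVP with the median added: so near the sum came to the barrier at ωB97M-V/def2-TZVP in eight of ten or more of these steps. For this step the sum is 38.9 kcal/mol and the barrier at ωB97M-V/def2-TZVP 38.5 kcal/mol: 0.4 kcal/mol apart, within the allowance.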